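The nitrone `C1CC1[N+:2](=[CH2:9])[O-:4]` has a cyclopropyl group and a formal plus charge on N2, the formal minus charge on O4, and a plain methylene end at C9. Its partner `CCS(=O)(=O)[C:1]#[N:5]` has an ethylsulfonyl group attached through sulfur directly to C1, the carbon of the cyano group, and N5 is the nitrogen at the other end of that group. The product side is the single molecule `CCS(=O)(=O)[C:1]1=[N:5][CH2:9][N:2](C2CC2)[O:4]1`.

The step drawn here, read from left to right, is a 1,3-dipolar cycloaddition of a nitrone to a cyano group.

Two bonds are new on the product side. C9-N5 forms between the methylene carbon of the nitrone and the nitrogen of the cyano group. O4-C1 forms between the nitrone oxygen and the cyano carbon, the atom that bears the ethylsulfonyl group. No pair of atoms bonded on the left is parted on the right; what is gone is multiple bonding. C9-N2, drawn double in the nitrone, drops to a single bond. N5-C1, drawn triple in the cyano group, is drawn double in the product. The formal charges on N2 and O4 are gone as well. The product ring has five members: two carbons, two nitrogens and one oxygen. In that ring, C9 is a methylene group bonded to both nitrogens, and C1 is a ring carbon with the ethylsulfonyl group on it.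

Each reaction energy is the difference between the separate, relaxed molecules of the two sides: what the product side has, less what the reactant side has; throughout this class two molecules become one; geometries, harmonic frequencies and energies are all computed at B3LYP-D3(BJ)/def2-SVP in the gas phase; 298.15 K, every species an ideal gas at 1 atm; the entropy term means minus the temperature times the entropy of the product side less that of the reactant side, so lost entropy shows as a plus. For this step the calculation gives a reaction energy of -33.8 kcal/mol in electronic energy and of -17.3 kcal/mol in free energy: its correction is +16.5 kcal/mol. Two molecules end as one, so free motion has turned into vibration: the entropy term alone comes to +13.7 kcal/mol; zero-point energy and thermal enthalpy make up the other +2.8 kcal/mol of the correction. For the 30,148 computed steps of whatever class in which two molecules become one, the largest with 28 non-hydrogen atoms, the median correction is +18.1 kcal/mol, four in five from +16.0 kcal/mol to +19.8 kcal/mol; for a step whose class is not counted, that gives the rule by the count of molecules: electronic reaction energy plus 18.1 kcal/mol, margin 2.1 kcal/mol. That count is mostly of cycloadditions, though, and a whole class of any kind can lie outside its margin, often at about 15 kcal/mol. Among 69 counted steps of this class the median correction is +16.5 kcal/mol; +15.8 kcal/mol to +17.2 kcal/mol holds four in five; this step's own correction lies inside that range. The class's own rule puts the reaction energy in free energy of a further step of the class at its electronic reaction energy plus 16.5 kcal/mol, margin 0.7 kcal/mol (how far that range reaches from its median: at least four in five of the counted steps stay within that margin); the two margins come from how far the corrections scatter; the error of the level itself is in neither. For this step the estimate by the count of molecules is -15.7 kcal/mol, the computed value -17.3 kcal/mol: 1.6 kcal/mol away, inside the count's margin of 2.1 kcal/mol. The class's rule on this step: -33.8 kcal/mol plus 16.5 kcal/mol gives -17.3 kcal/mol, which is the computed value to the tenth; the nearer estimate is the class's.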